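The forecaster could see the two drawn molecules, the product, the bonds that change, and the method that was to be used. It could see no energy, no distance and no bond order from the calculation. The starting point is quickly told: partner A is `C/[CH:9]=[CH:7]\C`, which bears C7 and C9, and partner B is `C=[N:8][NH2:2]`, which bears N2 and N8. In the product `C=[N:8][CH:7](C)[CH:9](C)[NH2:2]` the two nitrogen atoms sit on neighbouring carbon atoms. C7-N8 forms, C9-N2 forms, and N2-N8 breaks. The carbon-nitrogen double bond at N8 is drawn the same on both sides of the arrow. The four reacting atoms close a ring of four atoms at the transition state.

From this the forecaster reasoned that a four-centre addition of this kind would get no help from orbital symmetry. It thought that the alkene carries no polarising group and that neither nitrogen would be a good partner for it. The forecaster concluded that neither molecule could carry separated charge, so the barrier should be very large. On the geometry, the forecaster argued that the nitrogen-nitrogen bond would be the weakest link and should be almost gone before the new carbon-nitrogen bonds could overlap usefully. It therefore expected N2-N8 to be strongly stretched at the saddle point and C9-N2 to be already fairly short. With so much reorganisation done by then, the forecaster judged that the transition state would lie late on the path.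

Now to the computed result, geometry before energy. The optimised saddle point has a single imaginary frequency of 369i cm-1, and the path has a single stage. The amino nitrogen's new bond is the natural place to look next. The structure shows C9-N2 measuring 1.58 Å at the transition state, set against C9-N2 measuring 1.46 Å at the product end of the path. The blind forecast of 2.05 Å for C9-N2 at the transition state came out 0.47 Å too long. The other new bond is a different matter: C7-N8 at the transition state, 1.93 Å, is longer than C9-N2, 1.58 Å. Then comes the bond that has to go. At the start the calculation has N2-N8 measuring 1.35 Å at the reactant end of the path, and at the saddle point it has N2-N8 measuring 1.47 Å at the transition state. For this distance, the forecast of 1.95 Å for N2-N8 came out 0.48 Å too long.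

Lengths are one way to ask how far each bond has come; bond orders are another. A word on definitions: by bond order is meant the Wiberg bond order in the IAO basis, by charge the IAO charge, at B3LYP-D3(BJ)/def2-SVP. Taken bond by bond, C9-N2 stands at 79% of its change in bond order at the transition state, and C7-N8 stands at 53% of its change in bond order. For the nitrogen-nitrogen bond, N2-N8 stands at 20% of its change in bond order. The sequence is given as well: along the path N2-N8 lags behind C9-N2, and along the path C7-N8 changes before N2-N8. The forecast that the nitrogen-nitrogen bond would be almost gone before the new bonds formed does not hold. The motion at the top of the hill can be split up too: of the stretching of the three forming and breaking bonds in the imaginary mode, C7-N8 makes up 87%. Charge moves between the molecules in this amount: partner A has given up 0.07 e of charge at the transition state. Over all three bonds, on average the three forming and breaking bonds stand at 51% of their change in bond order at the transition state. As to where the saddle point lies, the blind forecast that the transition state would be late does not hold: the saddle point is central.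

That leaves the energies, and their convention has to be fixed: the level is ωB97M-V/def2-TZVP//B3LYP-D3(BJ)/def2-SVP in the gas phase and the energies are given in electronic energy, unless something else is named; a barrier is counted from the complex of the two partners. From end to end the step has a reaction energy in electronic energy between the minima at the two ends of the path at ωB97M-V/def2-TZVP//B3LYP-D3(BJ)/def2-SVP in the gas phase that comes to -33.6 kcal/mol. What a synthetic chemist wants to know next is where the cost of the climb sits. The split into bending each molecule and letting them meet says that the 30.7 kcal/mol of electronic energy to distort partner A, the 35.1 kcal/mol of electronic energy to distort partner B and the electronic interaction energy of 1.5 kcal/mol between them add up to the barrier of 67.3 kcal/mol in electronic energy above the separated molecules at B3LYP-D3(BJ)/def2-SVP in the gas phase. Between the two molecules, the electronic distortion energy of partner A at B3LYP-D3(BJ)/def2-SVP in the gas phase, 30.7 kcal/mol, is smaller than that of partner B, 35.1 kcal/mol. Counted from the complex, the calculation arrives at a barrier in electronic energy above the complex of the two partners at ωB97M-V/def2-TZVP//B3LYP-D3(BJ)/def2-SVP in the gas phase that comes to 73.6 kcal/mol. Against that figure, the blind forecast of 55.0 kcal/mol for the barrier in electronic energy above the complex of the two partners at ωB97M-V/def2-TZVP//B3LYP-D3(BJ)/def2-SVP in the gas phase came out 18.6 kcal/mol too low.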